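`CS/[CH:9]=[CH:7]/[CH:6]=[CH2:3].C[C:1](C(=O)C(F)(F)F)=[CH2:4]`

Let us begin with what stands on the atoms that will react. In one partner, C9 carries a sulfur atom with a methyl group, C7 and C6 sit in the chain, and C3 is a methylene end. In the other partner, C1 carries a methyl group and a trifluoroacetyl group, and C4 is a methylene end.

We put the step on the board: `CS/[CH:9]=[CH:7]/[CH:6]=[CH2:3].C[C:1](C(=O)C(F)(F)F)=[CH2:4]>>CS[C@@H:9]1[CH:7]=[CH:6][CH2:3][CH2:4][C@:1]1(C)C(=O)C(F)(F)F`. The step drawn here, read from left to right, is a Diels-Alder reaction.

Two bonds form, C3-C4 and C9-C1. The product as drawn holds a six-membered ring. C6-C7 rises to a double bond. C3-C6 drops to a single bond, C7-C9 drops to a single bond, and C4-C1 drops to a single bond. The transition state we are discussing is endo, with the carbonyl of the trifluoroacetyl group s-cis to the reacting C4-C1 double bond.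

So what is open? How high is the saddle point between these two ends? From which starting point do we count it? And what becomes of that number when the structures stay and the level changes?

We need one convention on the board: unless the sentence names something else, read every energy as electronic energy at ωB97M-V/def2-TZVP on geometries from B3LYP-D3(BJ)/def2-SVP in the gas phase and every barrier as measured from the separated molecules. For our saddle point, the calculation gives a barrier of 11.8 kcal/mol above the separated molecules, in electronic energy at ωB97M-V/def2-TZVP//B3LYP-D3(BJ)/def2-SVP in the gas phase.

The two partners also form a complex, and that minimum offers a second starting point. The same saddle point carries a barrier of 15.6 kcal/mol above the complex of the two partners, in electronic energy at ωB97M-V/def2-TZVP//B3LYP-D3(BJ)/def2-SVP in the gas phase.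

How far apart do the two zeros lie at the level that produced the geometries? Counted from the complex of the two partners the barrier in electronic energy at B3LYP-D3(BJ)/def2-SVP in the gas phase is 7.2 kcal/mol higher than counted from the separated molecules. Keep basis-set superposition in mind: with a double-zeta basis, partners that sit close use each other's basis functions, so the complex and the saddle point both come out a few kcal/mol too low relative to the separated molecules.

Now we leave every structure where it is and turn to the level of theory alone. Keeping the structures of the saddle point and of the minima on both sides as B3LYP-D3(BJ)/def2-SVP gave them, the barrier in electronic energy above the separated molecules in the gas phase is 2.2 kcal/mol at B3LYP-D3(BJ)/def2-SVP, 10.9 kcal/mol at M06-2X/def2-TZVP, 6.0 kcal/mol at PBE0-D3(BJ)/def2-TZVP, 9.9 kcal/mol at ωB97X-D/6-311+G(d,p) and 11.8 kcal/mol at ωB97M-V/def2-TZVP.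

Next we set each of three levels against the level of the geometry, one pairing at a time. We begin with one pairing: in electronic energy in the gas phase, the change from B3LYP-D3(BJ)/def2-SVP to M06-2X/def2-TZVP//B3LYP-D3(BJ)/def2-SVP raises the barrier, counted from the separated molecules, by 8.7 kcal/mol. A second pairing goes the same way on the board: in electronic energy in the gas phase, the change from B3LYP-D3(BJ)/def2-SVP to PBE0-D3(BJ)/def2-TZVP//B3LYP-D3(BJ)/def2-SVP raises the barrier, counted from the separated molecules, by 3.8 kcal/mol. The third completes the set: in electronic energy in the gas phase, the change from B3LYP-D3(BJ)/def2-SVP to ωB97X-D/6-311+G(d,p)//B3LYP-D3(BJ)/def2-SVP raises the barrier, counted from the separated molecules, by 7.7 kcal/mol.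

Where does the step lead?

The path has a reaction energy that comes to -31.1 kcal/mol between the minima at the two ends of the path, in electronic energy at B3LYP-D3(BJ)/def2-SVP in the gas phase.

It also has a reaction energy that comes to -35.0 kcal/mol between the minima at the two ends of the path, in electronic energy at ωB97M-V/def2-TZVP//B3LYP-D3(BJ)/def2-SVP in the gas phase.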